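`C[NH:6][CH3:5].NN=[C:2]=[O:1]`

Two bonds have to form, H6-C2 and H5-O1. Two bonds have to break, N6-H6 and C5-H5. I write the whole step down to keep the labels straight: `C[NH:6][CH3:5].NN=[C:2]=[O:1]>>C[N:6]=[CH2:5].N/N=[CH:2]\[OH:1]`.

I look at the amine, `C[NH:6][CH3:5]`. N6 carries H6, a methyl group and the carbon C5. H5 sits on C5. Both hydrogens leave this one molecule, from neighbouring atoms. What remains is `C[N:6]=[CH2:5]`, where C5-N6 rises to a double bond.

Now the other reactant, `NN=[C:2]=[O:1]`. C2 is doubly bonded on both sides, to O1 and to a nitrogen that carries an amino group. H6 goes onto C2 and H5 goes onto O1. In the product `N/N=[CH:2]\[OH:1]` the bond C2-O1 drops to a single bond, and the carbon-nitrogen double bond is still drawn.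

I count the ring of reacting atoms: O1, C2, H6, N6, C5, H5. Six atoms. Two hydrogens sit between two heavy-atom pairs.

What does the saddle point look like? How long are the four bonds to hydrogen there? The calculation gives H6-C2 at 1.26 Å and H5-O1 at 1.34 Å and N6-H6 at 1.33 Å and C5-H5 at 1.28 Å at the transition state.

Lengths alone tell me nothing about shares of change. I need bond orders, and I fix what they mean: bond orders are Wiberg bond orders in the IAO basis and charges are IAO charges, at B3LYP-D3(BJ)/def2-SVP on the data set's geometries.

I take H6. How much of each of its two bonds is present? The calculation gives a bond order of 0.42 for N6-H6 at the transition state and a bond order of 0.50 for H6-C2.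

I take H5. For it the calculation gives a bond order of 0.52 for C5-H5 and a bond order of 0.36 for H5-O1. How do its breaking bond and its forming bond compare in progress? The calculation finds that at the transition state, C5-H5 and H5-O1 are about equally far along.

And the two heavy-atom bonds of the ring? The calculation gives a bond order of 1.32 for C5-N6 at the transition state and a bond order of 1.37 for C2-O1.

Does the saddle point look like the reactants or like the products? By the calculation, on average the four forming and breaking bonds stand at 49% of their change in bond order at the transition state, and the saddle point is central.

Is either hydrogen carrying charge? The calculation puts 0.17 e on H6 at the transition state and 0.24 e on H5.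

The geometry is done. Now the energies, and I fix the convention: what follows is electronic energy at B3LYP-D3/TZVP in the gas phase wherever nothing else is named, with each barrier counted from the separate reactants, each as the data set optimised it on its own. The energies are the RGD1 data set's own, at B3LYP-D3/TZVP; the set assigned the saddle point to this reaction with a trained classifier and reports no path followed from it at a DFT level; bond orders and charges are ours, at B3LYP-D3(BJ)/def2-SVP on the data set's geometries.

How high is the climb? The calculation gives a barrier of 61.0 kcal/mol in electronic energy at B3LYP-D3/TZVP in the gas phase (above the separate reactants, each as the data set optimised it on its own).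

How do the two sides compare? The calculation gives a reaction energy of 9.5 kcal/mol in electronic energy at B3LYP-D3/TZVP in the gas phase (between the molecules of the two sides, each as the data set optimised it on its own).

What is left is the way back, and for it the calculation gives a 51.5 kcal/mol reverse barrier in electronic energy at B3LYP-D3/TZVP in the gas phase (above the separate products, each as the data set optimised it on its own).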